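What can be read off before any energy is known? In the three-nitrogen dipole `C/[N:8]=[N+:6](\C)[N-:3]c1cccc(Cl)c1`, N3 carries the chlorophenyl ring, and N6 and N8 each carry a methyl group. In the alkynes `[CH:2]#[C:7]C(F)(F)F` and `[CH:2]#[C:7]C`, C2 bears only hydrogen. C7 bears the trifluoromethyl group in one member and the methyl group in the other. The bonds N8-C7 and N3-C2 must form, and the reacting atoms close a ring of five atoms. The one change sits directly on C7, an atom that gains a bond.

What should such a change do? The forecaster reasoned that the dipole would be the nucleophilic partner and would give electrons from its filled orbital into the empty orbital of the alkyne. A methyl group should raise that empty orbital slightly, while a trifluoromethyl group should pull it down. The forecaster argued that this pull would make C2 electrophilic towards N3 and would also help N8-C7. The forecaster expected the group's place next to N8 to eat into that electronic gain. It concluded that the trifluoromethyl member would have the lower barrier, and it guessed the size of the gap.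

For the energies, energies are given in electronic energy at ωB97M-V/def2-TZVP//B3LYP-D3(BJ)/def2-SVP in the gas phase, unless something else is named, and a barrier is counted from the separated molecules. On the direction of the effect, the blind forecast that the trifluoromethyl member would have the lower barrier holds: the barrier in electronic energy above the separated molecules at ωB97M-V/def2-TZVP//B3LYP-D3(BJ)/def2-SVP in the gas phase for the methyl member, 17.8 kcal/mol, is higher than that for the trifluoromethyl member, 10.6 kcal/mol. Counted member against member, the barrier in electronic energy above the separated molecules at ωB97M-V/def2-TZVP//B3LYP-D3(BJ)/def2-SVP in the gas phase of the methyl member lies 7.2 kcal/mol above that of the trifluoromethyl member. The size of that gap is a separate matter: the blind forecast of 3.0 kcal/mol for the gap by which the trifluoromethyl member would lie below the other, both barriers taken in electronic energy above the separated molecules at ωB97M-V/def2-TZVP//B3LYP-D3(BJ)/def2-SVP in the gas phase, came out 4.2 kcal/mol too small.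

What has to be known about the transition states? The group stands on C7. The bonds to ask about are N8-C7, then N3-C2. In the optimised structures, N8-C7 at the transition state of the trifluoromethyl member, 2.10 Å, is shorter than N3-C2, 2.15 Å. For the other member, N8-C7 at the transition state of the methyl member, 2.12 Å, is shorter than N3-C2, 2.16 Å.

A length needs a measure of progress beside it. How far has each bond come? The bond orders are of Wiberg's kind, in the IAO basis, at B3LYP-D3(BJ)/def2-SVP. N8-C7 and N3-C2 are about equally far along at the transition state of the trifluoromethyl member. At the transition state of the methyl member, N8-C7 and N3-C2 are about equally far along. Set side by side, the two members are about the same in the N8-C7 distance, the N3-C2 distance, the mean share of their change in bond order that the two forming bonds have made and the synchronicity, all at the transition state.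

Where do these saddle points stand on the path? The transition state is early in both members.

Where does the step end? The reaction energy in electronic energy between the separate, relaxed molecules of the two sides at ωB97M-V/def2-TZVP//B3LYP-D3(BJ)/def2-SVP in the gas phase for the trifluoromethyl member, -63.7 kcal/mol, is lower than that for the methyl member, -56.9 kcal/mol.

How far does the gap lean on the method? The barrier in electronic energy above the separated molecules at B3LYP-D3(BJ)/def2-SVP in the gas phase for the methyl member, 14.5 kcal/mol, is higher than that for the trifluoromethyl member, 6.9 kcal/mol.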